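`C[C:5](C)=[C:7]=O.FC(F)(F)C=[C:2]=[O:4]`

Let me see what sits where. Two methyl groups sit on C5, and C5 is double-bonded to C7, which carries a terminal oxygen. In the other molecule O4 is double-bonded to C2, and C2 is double-bonded to a carbon that bears the trifluoromethyl group. I write the step down: `C[C:5](C)=[C:7]=O.FC(F)(F)C=[C:2]=[O:4]>>C[C:5]1(C)[C:7](=O)[O:4]/[C:2]1=C\C(F)(F)F`. The step drawn here, read from left to right, is a [2+2] cycloaddition of two ketenes to a 4-alkylidene beta-lactone (the diketene type). Two bonds form, C5-C2 and C7-O4. C5-C7 drops to a single bond, and C2-O4 drops to a single bond. The product holds a four-membered ring.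

Now I turn to a blind forecast. The forecaster reasoned that C5 should attack C2 as a nucleophile. The forecaster thought the two methyl groups would make C5 electron-rich. It expected the trifluoromethyl group to make C2 more electrophilic than in a parent ketene. That should bring the barrier below that of a plain ketene pair. The forecaster expected some cost from C5 turning tetrahedral inside a small ring. For the overall energy, the forecaster argued that two cumulated double bonds would give way to two new single bonds plus a carbonyl and an alkene. It expected a release of energy, offset in part by the small lactone ring.

I need a number now. The level is ωB97M-V/def2-TZVP//B3LYP-D3(BJ)/def2-SVP in the gas phase and the energies are given in electronic energy, unless something else is named; a barrier is counted from the separated molecules. I commit to my reference: the calculation finds a barrier in electronic energy above the separated molecules at ωB97M-V/def2-TZVP//B3LYP-D3(BJ)/def2-SVP in the gas phase that comes to 12.1 kcal/mol. The blind forecast of 24.0 kcal/mol for the barrier in electronic energy above the separated molecules at ωB97M-V/def2-TZVP//B3LYP-D3(BJ)/def2-SVP in the gas phase lies 11.9 kcal/mol over the calculated value.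

Now I walk through the kinds of energy. Zero-point vibrations go in next. With them I have a barrier in electronic energy with zero-point energy above the separated molecules at ωB97M-V/def2-TZVP//B3LYP-D3(BJ)/def2-SVP in the gas phase that comes to 13.6 kcal/mol. Then comes enthalpy. I write down a barrier in enthalpy above the separated molecules at ωB97M-V/def2-TZVP//B3LYP-D3(BJ)/def2-SVP in the gas phase that comes to 12.9 kcal/mol. Then free energy, with harmonic vibrations. I note a barrier in free energy (harmonic, 1 atm) above the separated molecules at ωB97M-V/def2-TZVP//B3LYP-D3(BJ)/def2-SVP in the gas phase that comes to 26.0 kcal/mol. Next is the treatment of the low modes. I take a barrier in free energy (low modes after Grimme, 1 atm) above the separated molecules at ωB97M-V/def2-TZVP//B3LYP-D3(BJ)/def2-SVP in the gas phase that comes to 26.8 kcal/mol. The standard state is the fixed concentration or pressure at which each species is taken to stand when a free energy is quoted, and for dissolved species that is a concentration. Changing it, I arrive at a barrier in free energy (harmonic, 1 M) above the separated molecules at ωB97M-V/def2-TZVP//B3LYP-D3(BJ)/def2-SVP in the gas phase that comes to 24.1 kcal/mol. Both changes in place, I arrive at a barrier in free energy (low modes after Grimme, 1 M) above the separated molecules at ωB97M-V/def2-TZVP//B3LYP-D3(BJ)/def2-SVP in the gas phase that comes to 24.9 kcal/mol.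

Now the same geometries under other levels. The barrier in electronic energy above the separated molecules in the gas phase, always with the saddle point and the minima on both sides as optimised at B3LYP-D3(BJ)/def2-SVP, comes to 12.3 kcal/mol at B3LYP-D3(BJ)/def2-SVP, 11.9 kcal/mol at M06-2X/6-31G(d), 13.3 kcal/mol at M06-2X/def2-TZVP, 9.1 kcal/mol at PBE0-D3(BJ)/def2-SVP and 12.1 kcal/mol at ωB97M-V/def2-TZVP. I take the shifts one at a time. Set against B3LYP-D3(BJ)/def2-SVP, M06-2X/6-31G(d)//B3LYP-D3(BJ)/def2-SVP moves the barrier, counted from the separated molecules, by 0.4 kcal/mol, which counts as about the same, both in electronic energy in the gas phase. Next, set against B3LYP-D3(BJ)/def2-SVP, M06-2X/def2-TZVP//B3LYP-D3(BJ)/def2-SVP moves the barrier, counted from the separated molecules, by 1.0 kcal/mol, which counts as about the same, both in electronic energy in the gas phase. And the remaining one: set against B3LYP-D3(BJ)/def2-SVP, PBE0-D3(BJ)/def2-SVP//B3LYP-D3(BJ)/def2-SVP lowers the barrier, counted from the separated molecules, by 3.2 kcal/mol, both in electronic energy in the gas phase.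

Last, where the step leads. I note a reaction energy of -28.4 kcal/mol in electronic energy between the minima at the two ends of the path at ωB97M-V/def2-TZVP//B3LYP-D3(BJ)/def2-SVP in the gas phase. Beside it I put a reaction energy of -25.3 kcal/mol in electronic energy between the minima at the two ends of the path at B3LYP-D3(BJ)/def2-SVP in the gas phase. Then I write down a reaction energy of -32.1 kcal/mol in electronic energy between the separate, relaxed molecules of the two sides at ωB97M-V/def2-TZVP//B3LYP-D3(BJ)/def2-SVP in the gas phase. The blind forecast of -22.0 kcal/mol for the reaction energy in electronic energy between the separate, relaxed molecules of the two sides at ωB97M-V/def2-TZVP//B3LYP-D3(BJ)/def2-SVP in the gas phase lies 10.1 kcal/mol over the calculated value.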